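`c1cc([C:9]2=[CH:5][C:2](=[O:7])[C:3](=[O:6])[O:8]2)co1>>c1cc([C:9]([CH:5]=[C:2]=[O:7])=[O:8])co1.[C-:3]#[O+:6]`

`FC(F)[C:9]1=[CH:5][C:2](=[O:7])[C:3](=[O:6])[O:8]1>>FC(F)[C:9]([CH:5]=[C:2]=[O:7])=[O:8].[C-:3]#[O+:6]`

Each of the two reactions drawn here, read from left to right, is a loss of carbon monoxide from a furan-2,3-dione to an alpha-oxoketene.

Both the 3-furyl member and the difluoromethyl member start from the same five-membered ring, made up of O8, C3, C2, C5 and C9. C3 and C2 are adjacent carbonyl carbons, bearing O6 and O7; C5 carries a hydrogen and is double-bonded to C9; O8 is the ring oxygen, linking C3 to C9. The same changes run through both reactions. Two bonds break, O8-C3 and C3-C2, and the ring opens. No bond forms between atoms that were apart. In the carbon chain that stays, O8-C9 rises to a double bond, C5-C9 drops to a single bond, and C2-C5 rises to a double bond; in the fragment that leaves, C3-O6 rises to a triple bond. The one group that differs is the substituent on C9: a 3-furyl ring, attached through a ring carbon, in one member and a difluoromethyl group in the other. C9 stays bonded to that group, to O8 and to C5, and it stands next to O8, an end of the broken O8-C3 bond. The products are carbon monoxide, from C3 and O6, and an open chain in which C2 and O7 make up the ketene end and C9 and O8 the ketone, with the varied group on C9.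

The two barriers have the same kind of zero: the reactant at its lowest located minimum; one set of geometries, from B3LYP-D3(BJ)/def2-SVP, serves both levels; no lower barrier is named where the two lie within 1.0 kcal/mol; all barriers here are electronic energies in the gas phase. At M06-2X/def2-TZVP one finds a barrier of 29.1 kcal/mol for the 3-furyl member and of 25.2 kcal/mol for the difluoromethyl member; the difluoromethyl member's is the lower by 3.9 kcal/mol. At ωB97M-V/def2-TZVP, the 3-furyl member has a barrier of 27.8 kcal/mol and the difluoromethyl member one of 24.6 kcal/mol; the difluoromethyl member's is the lower by 3.2 kcal/mol. With the change of level the 3-furyl member's barrier moves by -1.3 kcal/mol and the difluoromethyl member's by -0.6 kcal/mol; the gap, the difluoromethyl member's barrier less the 3-furyl member's, goes from -3.9 kcal/mol to -3.2 kcal/mol: a move of 0.7 kcal/mol. Over 345 counted pairs, made of 238 reactions of this class, a single barrier moves by a median of 1.2 kcal/mol, the gap of a pair by a median of 0.2 kcal/mol, signs left aside; eight of ten gaps stay within 0.6 kcal/mol; the order that is called at M06-2X/def2-TZVP, in 196 pairs, stands at ωB97M-V/def2-TZVP in 186, is turned round in none and is too close to call in 10; the count takes in this pair too. Where a further pair of the class comes in, the gap at ωB97M-V/def2-TZVP is usually found within 0.6 kcal/mol of the gap at M06-2X/def2-TZVP; the barriers themselves move at least twice as far: 1.2 kcal/mol in the median against 0.2 kcal/mol; what is counted is what the change of level does to a pair's gap, not the error of either level. The gap of this pair moves by 0.7 kcal/mol, which lies beyond the 0.6 kcal/mol that covers eight cases of ten; the order of the two holds, with the difluoromethyl member the lower at M06-2X/def2-TZVP as at ωB97M-V/def2-TZVP.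

How often such an estimate holds was counted on some computed cases of the class; for further cases it may hold less often.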